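Study notes, for later me. Groups on the reacting atoms, as drawn in `[N-:9]=[N+:3]=[O:2].CC(=O)OC[CH:1]=[C:7](C)C>>CC(=O)OC[C@@H:1]1[O:2][N:3]=[N:9][C:7]1(C)C`: C7 carries two methyl groups, and C1 carries one hydrogen and a methylene bearing the acetate ester.

As drawn, from left to right, this step is a 1,3-dipolar cycloaddition of nitrous oxide to an alkene.

The left side holds two molecules. One is `[N-:9]=[N+:3]=[O:2]`, a chain of three atoms with N3 in the middle, O2 at one end and N9 at the other. N3 has the formal plus charge, N9 has the formal minus charge, and O2-N3 is drawn as a double bond. The other molecule is `CC(=O)OC[CH:1]=[C:7](C)C`, an acetate ester whose one carbon-carbon double bond joins C1 and C7.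

The right side holds a single neutral molecule, `CC(=O)OC[C@@H:1]1[O:2][N:3]=[N:9][C:7]1(C)C`, with no formal charges left. Its ring has five atoms: O2, N3, N9, C7 and C1. Two bonds form, O2-C1 and N9-C7. The oxygen end of the chain is now bonded to C1, the carbon with the ester-bearing methylene, and the nitrogen end is bonded to C7, the carbon with the two methyl groups. C1-C7 drops to a single bond, and O2-N3 drops to a single bond. C7 ends up as a quaternary ring carbon, and C1 is a stereocentre, drawn with one configuration.

Both reaction energies are taken between the separate, relaxed molecules of the two sides, the reactant side's energy being taken off the product side's; a single level serves throughout, B3LYP-D3(BJ)/def2-SVP in the gas phase, for geometries and harmonic frequencies too; in this class two molecules become one. A correction of +3.1 kcal/mol leads from this step's reaction energy of -8.1 kcal/mol in electronic energy to -5.0 kcal/mol with zero-point energy. Every vibration keeps some energy even at absolute zero, its zero-point energy; one molecule made from two has more vibrations than the two had together. Leaving the class aside and counting all 22,029 computed steps in which two molecules become one, none larger than 28 non-hydrogen atoms, the corrections centre on a median of +4.5 kcal/mol, with four in five between +3.4 kcal/mol and +5.6 kcal/mol; so a step of no known class is estimated by its electronic reaction energy plus 4.5 kcal/mol, with 1.1 kcal/mol as the margin. That margin comes from the classes counted, most of them cycloadditions, and holds less often outside them. Set apart as this class, 152 counted steps show a median correction of +3.0 kcal/mol, with +2.5 kcal/mol to +3.4 kcal/mol for four in five; the step told here stands inside that range. Knowing the class sharpens the estimate: add 3.0 kcal/mol to the electronic reaction energy of a further step to reach the one with zero-point energy, margin 0.5 kcal/mol (how far that range reaches from its median); the margins told here describe the correction's spread, not the reaction energy's accuracy. Here the rule by the count of molecules yields -3.6 kcal/mol and the calculation -5.0 kcal/mol: a gap of 1.4 kcal/mol, outside that rule's margin of 1.1 kcal/mol. By the class's median, -8.1 kcal/mol plus 3.0 kcal/mol, the estimate for this step is -5.1 kcal/mol: a gap of 0.1 kcal/mol to the computed -5.0 kcal/mol, inside the class's margin of 0.5 kcal/mol; of the two the class's rule lands nearer.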